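A: How high is the barrier for this step?

B: Before any figure, read the drawing with me: `C[C:3]([C@H]1C[C@@H]2C[C@H]1C[C@@H]2N=C=S)=[O:8].[MnH:7]<-1<-2(<-[C-]#[O+])(<-[C-]#[O+])<-[P:4](c3ccccc3)(c3ccccc3)CC[NH:5]2CC[P:2]1(c1ccccc1)c1ccccc1>>C[C@H:3]([C@H]1C[C@@H]2C[C@H]1C[C@@H]2N=C=S)[O-:8].[Mn+:7]<-1<-2(<-[C-]#[O+])(<-[NH:5](CC[P:4]2(c2ccccc2)c2ccccc2)CC[P:2]1(c1ccccc1)c1ccccc1)<-[C-]#[O+]`. A neural network potential named OrbMol v2 supplied both geometries and energies.

A: What sits on the metal?

B: The ligands of Mn7 at the start include two carbon monoxide ligands and an amine pincer with two diphenylphosphino arms. An arrow in the drawing is a bond whose two electrons come from the ligand. Mn7 also carries H7, and N5 carries H5. The partner is a methyl ketone: C3 is bonded to O8, to a methyl group and to a bicyclic group that bears an isothiocyanate.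

A: And what changes?

B: In the drawing C3-H7 forms, and Mn7-H7 breaks. What happens here is the shift of a hydride from a pincer complex of manganese to a carbonyl group, as far as the ion pair. At the start the two molecules form a single complex. This is a single step of the cycle, from a complex treated as formed.

A: Take the forecast next.

B: The forecaster had the drawing, the kind of step, the method and a note on the starting form, and no number. The forecaster reasoned that the amine pincer and its phosphine arms pushed electron density onto the metal, leaving the bond from Mn7 to H7 hydridic and easy to break. It judged C3 a moderately electrophilic ketone carbon that paid some steric cost for its bicyclic group, and it gave the remote isothiocyanate little credit. It expected H5 on N5 to form a hydrogen bond to O8 as charge built there, organising an outer-sphere approach and stabilising the developing alkoxide. It reasoned that separating charge in the gas phase was costly, and it judged the step uphill despite that contact. It expected Coulomb attraction and the same contact to hold the ion pair together, with the vacant site on the metal cation perhaps partly stabilised by the alkoxide or by a nearby carbon-hydrogen contact. It concluded that the saddle point lay somewhat late, with the ion pair in a shallow well beyond it.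

A: And what did the calculation give?

B: OrbMol v2 was fitted to ωB97M-V/def2-TZVPD; a small network taught at this level on like steps corrected its electronic energies. All three points were treated as singlets. Barriers count from the first minimum, as gas-phase electronic energy. The step carries an activation barrier of 12.5 kcal/mol. Only one starting conformer and arrangement of the partners was followed. The end lies 10.9 kcal/mol above the start, and the ion pair faces a barrier of 1.6 kcal/mol for the way back. One barrier of the step, forward or back, is near the error of the method. Zero-point energy is not part of the electronic energies, and a hydrogen moves in this step. On the barrier the forecaster said 16.0 kcal/mol, which is 3.5 kcal/mol too high. For end minus start the guess stood at 9.0 kcal/mol, 1.9 kcal/mol too low.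

A: What does the saddle point look like?

B: C3-H7 is 1.58 Å at the top, and Mn7-H7 measures 1.76 Å at the top. On C3-H7 in the transition structure the forecaster offered 1.50 Å, which is 0.08 Å too short. On Mn7-H7 at the saddle the forecaster offered 1.78 Å, which is 0.02 Å too long. O8···H5 is 1.83 Å at the top, and at the top N5-H5 reads 1.03 Å. O8-C3 measures 1.26 Å at the top, and the angle Mn7-H7-C3 measures 148° at the top. Mn7-N5 is 2.14 Å at the top, and Mn7-P4 is 2.25 Å at the top. Mn7-P2 is 2.28 Å at the top.

A: What holds the partners at the finish?

B: The drawing omits it, but at the end H7 is still held by Mn7 as well. H5 stays on N5, and at the end it holds O8 in an ion pair, and its own move was not followed. Bond lengths at the start and the end are left out, as too few were checked.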